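`CC[C:8]1=[CH:6][CH:4]=[CH:9]C1.C[C:3]#[C:7]C#N`

The question is what happens to the barrier and the transition state of this reaction when the methyl group on C8 of the ring is replaced by an ethyl group. As drawn, the alkyl group sits on C8 of `CCC1=CC=CC1` in the ethyl member and of `CC1=CC=CC1` in the methyl member, while C7 of the partner `C[C:3]#[C:7]C#N` carries the cyano group and C3 carries a methyl group. The reaction of the ethyl member is `CC[C:8]1=[CH:6][CH:4]=[CH:9]C1.C[C:3]#[C:7]C#N>>CC[C@@:8]12C[C@@H:9]([CH:4]=[CH:6]1)[C:3](C)=[C:7]2C#N`. Two bonds form, C8-C7 and C9-C3, and the five-membered ring ends up bridged by the two alkyne carbons. C6-C4 rises to a double bond, while C8-C6 and C4-C9 drop to single bonds and C3-C7 drops from a triple to a double bond. The varied group stands directly on C8, an atom that gains a bond, and C8 becomes a bridgehead.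

The forecaster reasoned that methyl and ethyl would act alike on the electrons at the reacting carbons. The forecaster argued that the extra methylene of the ethyl group would bring slightly more nonbonded contact at C8. The forecaster concluded that the two barriers would be about the same, with methyl the marginally lower.

Here the level is ωB97M-V/def2-TZVP//B3LYP-D3(BJ)/def2-SVP in the gas phase, energies are told in electronic energy and a barrier is measured from the separated molecules, save where something else is named. The blind forecast that the two barriers would come out about the same does not hold: the barrier in electronic energy above the separated molecules at ωB97M-V/def2-TZVP//B3LYP-D3(BJ)/def2-SVP in the gas phase for the ethyl member, 17.2 kcal/mol, is lower than that for the methyl member, 19.0 kcal/mol. As for the size of the gap, the blind forecast of 0.4 kcal/mol for the gap between the two barriers in electronic energy above the separated molecules at ωB97M-V/def2-TZVP//B3LYP-D3(BJ)/def2-SVP in the gas phase came out 1.4 kcal/mol too small. In the calculation, the barrier in electronic energy above the separated molecules at ωB97M-V/def2-TZVP//B3LYP-D3(BJ)/def2-SVP in the gas phase of the ethyl member lies 1.8 kcal/mol below that of the methyl member.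

Now the transition states. By bond order is meant the Wiberg bond order in the IAO basis, by charge the IAO charge, at B3LYP-D3(BJ)/def2-SVP. The group stands on C8. The bond to ask about now is C8-C7, the new bond at that carbon. C8-C7 at the transition state of the methyl member, 2.77 Å, is longer than that bond at the transition state of the ethyl member, 2.47 Å. The other new bond, C9-C3, closes at the opposite end of the diene. C9-C3 at the transition state of the methyl member, 1.95 Å, is shorter than that bond at the transition state of the ethyl member, 2.08 Å. Within each member, at the transition state of the methyl member, C8-C7 is less advanced than C9-C3, and at the transition state of the ethyl member, C8-C7 is less advanced than C9-C3. Along the path, the transition state is early in both members. Turning to the reacting carbons, the two members are about the same in the charge on C8, the charge on C9, the charge on C7 and the charge on C3, all at the transition state.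

The product side comes next. The reaction energy in electronic energy between the separate, relaxed molecules of the two sides at ωB97M-V/def2-TZVP//B3LYP-D3(BJ)/def2-SVP in the gas phase for the methyl member, -38.3 kcal/mol, and that for the ethyl member, -38.6 kcal/mol, are about the same. One further comparison of barriers remains. The barrier in electronic energy above the separated molecules at B3LYP-D3(BJ)/def2-SVP in the gas phase for the methyl member, 11.3 kcal/mol, and that for the ethyl member, 11.8 kcal/mol, are about the same.

Does the C9-C3 distance at the transition state go along with the barrier in this pair?

In this pair the lower barrier in electronic energy above the separated molecules at ωB97M-V/def2-TZVP//B3LYP-D3(BJ)/def2-SVP in the gas phase goes with the longer C9-C3 distance at the transition state.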